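Notes to self on this step: `COc1cccc([C:5]2=[C:1](C(F)(F)F)[CH2:8][N:2]=[N:7][CH2:6]2)c1>>COc1cccc([C:5]([C:1](C(F)(F)F)=[CH2:8])=[CH2:6])c1.[N:2]#[N:7]`.

The forecaster thought of dinitrogen as an exceptionally stable fragment to lose, and it reasoned that the step would be strongly exothermic. The reactant is a six-membered ring. C1 and C5 share a double bond, N2 and N7 share another, and the two methylene carbons link them: C8 joins C1 to N2, and C6 joins C5 to N7. The trifluoromethyl group stands on C1, the methoxyphenyl group on C5. In the drawing C8-N2 and C6-N7 break and dinitrogen leaves. N2-N7 rises to a triple bond, C8-C1 and C5-C6 rise to double bonds, C1-C5 drops to a single bond, and what remains is the diene with its two methylene ends.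

From that exothermic step the forecaster concluded that the saddle point should lie early. Both carbon-nitrogen bonds should then be only modestly stretched at that point. The forecaster reasoned that the trifluoromethyl group beside C8 would encourage somewhat more advanced cleavage there. C8-N2 should therefore be a little longer than C6-N7 on the aryl side. The forecaster assumed an easy loss of dinitrogen near or somewhat above room temperature, and it judged the barrier from that.

The step drawn here, read from left to right, is a retro-Diels-Alder loss of dinitrogen from a 3,6-dihydropyridazine to a diene.

Now the computed path. The path runs in one stage, and its saddle point has a single imaginary frequency of 541i cm-1. How far have the two carbon-nitrogen bonds stretched at that point? Take C8-N2 on the trifluoromethyl side, with C8-N2 measuring 1.50 Å at the reactant end of the path and C8-N2 measuring 1.85 Å at the transition state. The forecast of 2.12 Å for C8-N2 was 0.27 Å too long. The aryl side has C6-N7, with C6-N7 measuring 1.50 Å at the reactant end of the path and C6-N7 measuring 1.84 Å at the transition state. The forecast of 2.05 Å for C6-N7 was 0.21 Å too long. Read across the ring, C8-N2 at the transition state, 1.85 Å, and C6-N7, 1.84 Å, are about the same. For the motion across the saddle point, of the stretching of the two breaking bonds in the imaginary mode, C8-N2 makes up 49%, and of the stretching of the two breaking bonds in the imaginary mode, C6-N7 makes up 51%.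

Next question: how much bonding is left in these two bonds, and what has the rest of the ring done? Charges are IAO charges and bond orders are Wiberg bond orders in the IAO basis, at B3LYP-D3(BJ)/def2-SVP. The bond order of C8-N2 at the transition state, 0.56, and that of C6-N7, 0.57, are about the same. The departing nitrogen pair has an N7-N2 bond order of 2.38 at the transition state. In the carbon frame the outer bonds have a C8-C1 bond order of 1.30 and a C5-C6 bond order of 1.28, and the inner one has a C1-C5 bond order of 1.45.

How far along is each breaking bond? C8-N2 has made 41% of its change in bond order, and C6-N7 has made 40% of its change in bond order. On average the two breaking bonds stand at 41% of their change in bond order. As to where the saddle point stands on the path, the blind forecast that the transition state would be early does not hold: this is a central transition state. C8-N2 and C6-N7 are about equally far along at the transition state. The saddle point carries a synchronicity of 0.99 at the transition state, and along the path C8-N2 and C6-N7 change together.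

A look at the charges, atom by atom against the reactant. The methylene carbon C8 has a charge of -0.19 e on C8 at the reactant end of the path and a charge of -0.21 e on C8 at the transition state. Its partner C6 has a charge of -0.19 e on C6 at the reactant end of the path and a charge of -0.21 e on C6 at the transition state. On the nitrogen side, N2 has a charge of -0.09 e on N2 at the reactant end of the path and a charge of -0.05 e on N2 at the transition state. Its neighbour N7 has a charge of -0.09 e on N7 at the reactant end of the path and a charge of -0.05 e on N7 at the transition state.

That leaves the energies. Energies are given in electronic energy with zero-point energy at ωB97M-V/def2-TZVP//B3LYP-D3(BJ)/def2-SVP in the gas phase, unless something else is named, and a barrier is counted from the reactant at its lowest located minimum. Across the whole step the calculation gives a reaction energy in electronic energy with zero-point energy between the separate, relaxed molecules of the two sides at ωB97M-V/def2-TZVP//B3LYP-D3(BJ)/def2-SVP in the gas phase that comes to -39.6 kcal/mol. Two continuum media go into these notes as shifts. Going from the gas phase to the SMD (solvation model based on density) continuum model of toluene at B3LYP-D3(BJ)/def2-SVP, in electronic energy, raises the barrier, counted from the reactant at its lowest located minimum, by 1.6 kcal/mol. Going from the gas phase to the SMD (solvation model based on density) continuum model of acetonitrile at B3LYP-D3(BJ)/def2-SVP, in electronic energy, raises the barrier, counted from the reactant at its lowest located minimum, by 2.6 kcal/mol. Now the height of the saddle point itself, level by level. On the geometries optimised at B3LYP-D3(BJ)/def2-SVP, the saddle point's and those of the minima on both sides, the barrier in electronic energy with zero-point energy above the reactant at its lowest located minimum in the gas phase comes to 9.1 kcal/mol at B3LYP-D3(BJ)/def2-SVP, 11.1 kcal/mol at M06-2X/6-31G(d), 14.6 kcal/mol at ωB97X-D/def2-SVP, 12.6 kcal/mol at ωB97X-D/def2-TZVP and 11.4 kcal/mol at ωB97M-V/def2-TZVP. The blind forecast of 24.0 kcal/mol for the barrier in electronic energy with zero-point energy above the reactant at its lowest located minimum at ωB97M-V/def2-TZVP//B3LYP-D3(BJ)/def2-SVP in the gas phase was 12.6 kcal/mol too high.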